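Look at `C[NH:5][C:7](=[O:9])[CH2:6][C:8]#N` and at what it has to become, `[O:9]=[C:7]=[CH2:6]` and `C[NH:5][C:8]#N`. On seeing these structures the forecaster thought of a fragmentation through a ring of four atoms, N5, C7, C6 and C8. The bonds that change can be read off the drawing: N5-C8 forms, C6-C8 breaks, and N5-C7 breaks.

How high should such a climb be? The forecaster reasoned that a nitrogen shifting across a chain of three atoms would have poor orbital overlap. It also reasoned that the cleavage of the carbon-carbon bond in the same step would make the process costly. The forecaster judged that trading an amide and a nitrile for a ketene and a cyanamide would cost energy, and that the barrier should lie above that cost. Some relief was expected from the carbonyl group next to C6, which was thought to steady the negative charge gathering there. The forecaster assumed that the nitrile carbon would be a willing target for the lone pair on nitrogen.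

And the look of the saddle point? The forecaster argued that products lying above the reactant should pull the transition state toward them. It therefore expected N5-C7 to be stretched and N5-C8 to be close to its final length.

Now to the calculation, and you start with geometry. Take the new bond to nitrogen. The optimised saddle point has N5-C8 at 1.49 Å at the transition state, against N5-C8 at 1.33 Å at the product end of the path. The blind forecast of 1.85 Å for N5-C8 at the transition state came out 0.36 Å too long. What about the amide bond that must go? The path starts with N5-C7 at 1.36 Å at the reactant end of the path, and the saddle point shows N5-C7 at 1.68 Å at the transition state. On that distance, the forecast of 1.95 Å for N5-C7 came out 0.27 Å too long. The carbon-carbon bond goes from C6-C8 at 1.46 Å at the reactant end of the path to C6-C8 at 1.95 Å at the transition state. Which motion carries the molecule over the top? The saddle point has a single imaginary frequency of 500i cm-1, and in it C6-C8 makes up 74% of the stretching of the three forming and breaking bonds in the imaginary mode.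

How far have the bonds come? You need a convention for that: bond orders are Wiberg bond orders in the IAO basis and charges are IAO charges, at B3LYP-D3(BJ)/def2-SVP. Bond by bond, N5-C8 stands at 70% of its change in bond order at the transition state, C6-C8 stands at 57% of its change in bond order, and N5-C7 stands at 49% of its change in bond order. Across them, the three forming and breaking bonds have made 59% of their change in bond order on average. Regarding the place of the saddle point along the path, the blind forecast that the transition state would be late does not hold: the saddle point is central.

That leaves the energy. One more convention before you hear it: what follows is electronic energy at ωB97M-V/def2-TZVP on geometries from B3LYP-D3(BJ)/def2-SVP in the gas phase wherever nothing else is named, with each barrier counted from the minimum at the reactant end of the path. Between the two ends the calculation finds a reaction energy of 43.3 kcal/mol in electronic energy between the minima at the two ends of the path at ωB97M-V/def2-TZVP//B3LYP-D3(BJ)/def2-SVP in the gas phase. The climb itself comes out as an 89.9 kcal/mol barrier in electronic energy above the minimum at the reactant end of the path at ωB97M-V/def2-TZVP//B3LYP-D3(BJ)/def2-SVP in the gas phase. For this height, the blind forecast of 62.0 kcal/mol for the barrier in electronic energy above the minimum at the reactant end of the path at ωB97M-V/def2-TZVP//B3LYP-D3(BJ)/def2-SVP in the gas phase came out 27.9 kcal/mol too low.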